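Student: How high is the barrier of this step, and how far does the number differ from one level of theory to the next?

Tutor: The bonds to look at are all in the labelled reaction, `c1ccc([C:2]#[N+:6][S-:5])cc1.Fc1c(F)c(F)c([C:4]#[CH:9])c(F)c1F>>Fc1c(F)c(F)c(-[c:4]2[s:5][n:6][c:2](-c3ccccc3)[cH:9]2)c(F)c1F`: C2-C9 forms, and S5-C4 forms. On the left, C2 carries the phenyl ring and is triple-bonded to N6, the positive centre, and N6 carries S5 with its negative charge. In the other partner, C4 carries the pentafluorophenyl group and C9 carries the hydrogen at the end of the alkyne. Nothing has to break outright: C2-N6 and C9-C4, each drawn as a triple bond on the left, stand as ring bonds on the right. The drawn product is a single molecule with one new five-membered ring, in which sulfur and nitrogen are neighbours, and the phenyl ring and the pentafluorophenyl group stay on as substituents. As drawn, from left to right, this step is a 1,3-dipolar cycloaddition of a nitrile sulfide to an alkyne.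

The saddle point and the minima on both sides were optimised at B3LYP-D3(BJ)/def2-SVP. Every other level in this answer is a single point on those geometries. As the convention from here on, energies are given in electronic energy at B3LYP-D3(BJ)/def2-SVP in the gas phase and a barrier is counted from the separated molecules, unless something else is named.

Two questions are open. What does B3LYP-D3(BJ)/6-31G(d), a different basis set on the same functional, do to the barrier? And what does M06-2X/6-311+G(d,p), with another functional and another basis set, do to it?

Start with the change of basis set alone. With B3LYP-D3(BJ)/def2-SVP as the reference, B3LYP-D3(BJ)/6-31G(d)//B3LYP-D3(BJ)/def2-SVP moves the barrier, counted from the separated molecules, by no more than 0.2 kcal/mol, in electronic energy in the gas phase: the two values count as about the same. Now take the change of functional and basis set at once. With B3LYP-D3(BJ)/def2-SVP as the reference, M06-2X/6-311+G(d,p)//B3LYP-D3(BJ)/def2-SVP gives a barrier, counted from the separated molecules, that is 5.5 kcal/mol higher, in electronic energy in the gas phase.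

Those were differences, and you also asked how high the barrier stands. Beginning from the reference and keeping the same sequence of levels, the barrier in electronic energy above the separated molecules in the gas phase, always with the saddle point and the minima on both sides as optimised at B3LYP-D3(BJ)/def2-SVP, comes to 5.8 kcal/mol at B3LYP-D3(BJ)/def2-SVP, 6.0 kcal/mol at B3LYP-D3(BJ)/6-31G(d) and 11.3 kcal/mol at M06-2X/6-311+G(d,p).

One quantity remains: the energy between the two ends of the step, taken at the same three levels in the same sequence. The calculation arrives at a -80.9 kcal/mol reaction energy at B3LYP-D3(BJ)/def2-SVP in the gas phase, in electronic energy, between the separate, relaxed molecules of the two sides. Next comes a -81.8 kcal/mol reaction energy at B3LYP-D3(BJ)/6-31G(d)//B3LYP-D3(BJ)/def2-SVP in the gas phase, in electronic energy, between the separate, relaxed molecules of the two sides. Last comes a -78.3 kcal/mol reaction energy at M06-2X/6-311+G(d,p)//B3LYP-D3(BJ)/def2-SVP in the gas phase, in electronic energy, between the separate, relaxed molecules of the two sides.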